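`C(Oc1c(C)cc(C[N:1]2[C@@H:3]([C:4]([NH:8][c:7]3[cH:5]cc(Cl)cc3Cl)=[O:2])c3c(cccc3)C2)cc1)C(=O)O`

Start with what flanks the moving part. C4 carries the carbonyl oxygen O2 and the ring carbon C3, while N8 carries H8 and, through C7, a dichlorinated benzene ring. C3 sits in a five-membered ring fused to a benzene ring, and it is bonded to the ring nitrogen N1, which holds a benzyl group with a methyl and an oxyacetic acid tail. You have the whole molecule here, and the bond to watch is C4-N8:

`C(Oc1c(C)cc(C[N:1]2[C@@H:3]([C:4]([NH:8][c:7]3[cH:5]cc(Cl)cc3Cl)=[O:2])c3c(cccc3)C2)cc1)C(=O)O`

What happens here is a rotation around the bond from carbon to nitrogen in an N-aryl amide. What changes sides as it turns? C7 and H8 trade places: C7 is on the side of O2 in the first minimum, H8 in the second minimum. The neural network potential OrbMol v2 supplied geometries and energies.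

The forecaster, who had seen only the drawing and the motion, read the start as the ordinary extended secondary amide, with the ring lying near the carbonyl plane, C5 and its hydrogen leaning toward O2, and H8 reaching N1 in a five-membered contact while touching the ortho chlorine. That minimum seemed especially comfortable in the gas phase, with nothing around the molecule to make up for lost contacts. Turning about C4-N8 had to break the overlap of the nitrogen lone pair with the carbonyl, and the forecaster reasoned that the competing aryl group brought the barrier below that of an alkyl amide, but mistakenly held that the electron-poor ring drew less on the lone pair than a plain phenyl, when such a ring in fact draws more. The lost hydrogen contact added to the cost, while the crowded neighbour C3 perhaps relieved some strain in the twisted form. At the end, with H8 facing O2 and the aryl ring facing C3 and its fused rings, the ring had to twist out of plane, the contact to N1 and the conjugation were gone, and the end looked clearly higher. At the saddle, the forecaster pictured C4-N8 losing its partial double-bond character and stretching.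

How much does the climb cost? Counting starts at the first minimum, with gas-phase electronic energy, where nothing else is named. You pay a barrier of 21.7 kcal/mol in electronic energy. The barrier is that of a single starting conformer. For the barrier in electronic energy the guess was 17.0 kcal/mol, 4.7 kcal/mol too low. You can also read a free energy barrier of 20.2 kcal/mol at 298 K (low modes treated after Grimme).

And the far side? The second minimum sits 11.4 kcal/mol above the first in electronic energy. The guess of 6.5 kcal/mol for end minus start in electronic energy was 4.9 kcal/mol too low. The free energy of the step at 298 K comes to 10.0 kcal/mol.

What about the axis? At the transition state C4-N8 reads 1.45 Å; it is 1.36 Å in the first minimum and 1.37 Å in the second minimum. The guess of 1.44 Å for the axis at the saddle point was 0.01 Å too short. C4-O2 is 1.22 Å in the first minimum, 1.20 Å at the transition state and 1.22 Å in the second minimum. C4-C3 stands at 1.54 Å at the saddle point, against 1.53 Å in the first minimum and 1.53 Å in the second minimum. The potential approximates ωB97M-V with def2-TZVPD.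

What happens at the nitrogen? The sum of the three bond angles at N8 reads about 335° at the transition state, against 359° in the first minimum and 359° in the second minimum. In the first minimum the dihedral angle O2-C4-N8-H8 is about 175°, at the saddle point 113°, in the second minimum about 10°. In the first minimum the torsion O2-C4-N8-C7 is about 10°, at the transition state -122°, in the second minimum about 180°. Only one of the two ways over the top was computed. At the transition state both groups on N8 lean away from O2, one on each face of the carbonyl plane.

Where does H8 go? In the first minimum the distance H8···N1 is 2.2 Å, at the saddle point 2.7 Å, in the second minimum 4.0 Å.

And the ring? A turn about N8-C7 comes with the motion. The twist about N8-C7 (zero when flat) is about 0° in the first minimum, about 55° at the saddle point and about 40° in the second minimum.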